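Look at what is drawn: `O=[C:6]=[CH2:2].[H]/N=C(/C)[CH2:3][CH3:9]>>O=[CH:6][CH3:2].[H]/N=C(/C)[CH:3]=[CH2:9]`. Which groups sit on the reacting atoms? On the left stands ketene. Its C6 carries the oxygen through a double bond and is joined by another double bond to C2, a methylene end. The other molecule is an imine, and the part of it that reacts is its ethyl group. C3 is the methylene carbon of that group, bonded to the imine carbon, and it holds H3 and one further hydrogen. C9 is the methyl carbon of the same group, and it holds H9 and two further hydrogens. Next to C3, the imine carbon bears a methyl group and a double bond to a nitrogen that holds one hydrogen. A class means here the same pattern of bonds that form, break or change their order, between the same elements; its members are steps of two public data sets, computed anew.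

So what happens to these atoms? Which bonds break? C3-H3 breaks and C9-H9 breaks, one at each carbon of the ethyl group. Where do the two hydrogens go? Both go to the ketene, H3 to C6 and H9 to C2, and C6-H3 and C2-H9 are the two new bonds. At the saddle point the reacting atoms form a ring of six: C2, C6, H3, C3, C9 and H9. And the carbon-carbon bonds? C2-C6 drops to a single bond, and C3-C9 rises to a double bond. Notice that the two carbon frameworks stay apart: the hydrogens are all that changes hands. What do you have at the end? One product is acetaldehyde, `[CH3:2][CH:6]=O`, with a new aldehyde hydrogen on C6 and a methyl group at C2. The other is the imine `[H]/N=C(/C)C=C`, whose ethyl group has become a vinyl group.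

Gas phase, electronic energies, barriers from the separated molecules; the geometries come from B3LYP-D3(BJ)/def2-SVP. -4.9 kcal/mol: by so much this step's barrier moves from B3LYP/def2-SVP, 58.7 kcal/mol, to B3LYP-D3(BJ)/def2-SVP, 53.8 kcal/mol. The class's own record, 71 steps computed alike: a median move of -5.7 kcal/mol, eight of ten from -6.9 kcal/mol to -4.7 kcal/mol: this step lies inside that span. What to allow for on a next step of this class computed alike: 1.2 kcal/mol around the barrier at B3LYP/def2-SVP with the class's median added, as in eight of ten or more of these steps. For this step the sum is 53.0 kcal/mol and the barrier at B3LYP-D3(BJ)/def2-SVP 53.8 kcal/mol: 0.8 kcal/mol apart, within the allowance; without the median added the miss is 4.9 kcal/mol; this step is one of the 71 steps counted.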